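The question: how high is the barrier of the step `F/[CH:5]=[CH:7]/[CH:1]=[CH2:9].COC(OC)[CH:3]=[O:4]>>COC(OC)[C@H:3]1[CH2:9][CH:1]=[CH:7][C@@H:5](F)[O:4]1`, and what does that figure become when the kind of energy and the level of theory are varied?

Fluorine sits on C5, one end of the diene `[CH2:9]=[CH:1]/[CH:7]=[CH:5]/F`, and the other end, C9, is a plain methylene end. In `COC([CH:3]=[O:4])OC` the dimethoxymethyl group sits on the aldehyde carbon C3, whose double bond runs to O4. Two bonds form, C9-C3 and C5-O4, and the drawn product has a six-membered ring with fluorine on C5, right beside O4. C1-C7 rises to a double bond, while C9-C1, C7-C5 and C3-O4 each drop to a single bond. As drawn, from left to right, this step is a hetero-Diels-Alder reaction of a diene with a heterodienophile. The transition state treated here is the endo one.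

From the structures one would expect the carbonyl to be a weak dienophile, with a barrier above that of an activated all-carbon cycloaddition. The forecaster reasoned that the neighbouring dimethoxymethyl carbon should make the aldehyde more electrophilic. The fluorine should polarise C5 and should bring the barrier a little below that of plain butadiene. The forecaster expected a downhill reaction. It reasoned that the strong carbonyl double bond should make the drop smaller than in all-carbon cycloadditions. The forecaster thought that fluorine and the ring oxygen on one carbon should stabilise the product.

For the numbers, energies are given in electronic energy at ωB97M-V/def2-TZVP//B3LYP-D3(BJ)/def2-SVP in the gas phase and a barrier is counted from the separated molecules, unless something else is named. The calculation finds a barrier of 17.1 kcal/mol at ωB97M-V/def2-TZVP//B3LYP-D3(BJ)/def2-SVP in the gas phase, in electronic energy, above the separated molecules. As for the height of this climb, the blind forecast of 25.0 kcal/mol for the barrier in electronic energy above the separated molecules at ωB97M-V/def2-TZVP//B3LYP-D3(BJ)/def2-SVP in the gas phase proved 7.9 kcal/mol too high.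

Zero-point energy is the vibrational energy that a molecule keeps even at absolute zero. That correction yields a barrier of 19.4 kcal/mol at ωB97M-V/def2-TZVP//B3LYP-D3(BJ)/def2-SVP in the gas phase, in electronic energy with zero-point energy, above the separated molecules. Next comes a barrier of 18.3 kcal/mol at ωB97M-V/def2-TZVP//B3LYP-D3(BJ)/def2-SVP in the gas phase, in enthalpy, above the separated molecules. The harmonic treatment brings a barrier of 33.1 kcal/mol at ωB97M-V/def2-TZVP//B3LYP-D3(BJ)/def2-SVP in the gas phase, in free energy (harmonic, 1 atm), above the separated molecules. Its counterpart at the other standard state is a barrier of 31.2 kcal/mol at ωB97M-V/def2-TZVP//B3LYP-D3(BJ)/def2-SVP in the gas phase, in free energy (harmonic, 1 M), above the separated molecules. The treatment of low modes then leads to a barrier of 33.6 kcal/mol at ωB97M-V/def2-TZVP//B3LYP-D3(BJ)/def2-SVP in the gas phase, in free energy (low modes after Grimme, 1 atm), above the separated molecules. The other standard state once again yields a barrier of 31.8 kcal/mol at ωB97M-V/def2-TZVP//B3LYP-D3(BJ)/def2-SVP in the gas phase, in free energy (low modes after Grimme, 1 M), above the separated molecules.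

Turning to other levels on the same geometries, the barrier in electronic energy above the separated molecules in the gas phase, always with the saddle point and the minima on both sides as optimised at B3LYP-D3(BJ)/def2-SVP, comes to 10.7 kcal/mol at B3LYP-D3(BJ)/def2-SVP, 10.9 kcal/mol at B3LYP-D3(BJ)/6-31G(d), 17.3 kcal/mol at ωB97X-D/6-311+G(d,p) and 17.1 kcal/mol at ωB97M-V/def2-TZVP. Each of the other levels can be held against the geometry's own. Set against B3LYP-D3(BJ)/def2-SVP, ωB97X-D/6-311+G(d,p)//B3LYP-D3(BJ)/def2-SVP raises the barrier, counted from the separated molecules, by 6.6 kcal/mol; both barriers are in electronic energy in the gas phase. Set against B3LYP-D3(BJ)/def2-SVP, B3LYP-D3(BJ)/6-31G(d)//B3LYP-D3(BJ)/def2-SVP moves the barrier, counted from the separated molecules, by 0.2 kcal/mol: the two values count as about the same; both barriers are in electronic energy in the gas phase.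

The step leads to a -37.3 kcal/mol reaction energy at ωB97M-V/def2-TZVP//B3LYP-D3(BJ)/def2-SVP in the gas phase, in electronic energy, between the separate, relaxed molecules of the two sides. The blind forecast of -20.0 kcal/mol for the reaction energy in electronic energy between the separate, relaxed molecules of the two sides at ωB97M-V/def2-TZVP//B3LYP-D3(BJ)/def2-SVP in the gas phase proved 17.3 kcal/mol too high. The calculation also shows a -35.8 kcal/mol reaction energy at ωB97M-V/def2-TZVP//B3LYP-D3(BJ)/def2-SVP in the gas phase, in electronic energy, between the minima at the two ends of the path. The geometry's own level has a -33.6 kcal/mol reaction energy at B3LYP-D3(BJ)/def2-SVP in the gas phase, in electronic energy, between the minima at the two ends of the path.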